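`O=[C:2]=[N:7][CH3:1]`

A ring of four reacting atoms at the saddle point, H1, C1, N7 and C2, is where the bonds change in `O=[C:2]=[N:7][CH3:1]>>O=[CH:2][N:7]=[CH2:1]`. This step is classed by the bonds that change in it: a carbon-hydrogen bond forms, a carbon-hydrogen bond breaks, a carbon-nitrogen single bond becomes a double bond and a carbon-nitrogen double bond becomes a single bond; the other members are steps that start from one molecule, taken from two public data sets and computed anew, that share this pattern. The sorting looks at the changing bonds and at which of them share an atom, at nothing beyond in the molecule; the members hold up to 8 non-hydrogen atoms. The reactant `[CH3:1][N:7]=[C:2]=O` is methyl isocyanate, an open chain of four non-hydrogen atoms with no formal charge on any of them as drawn. C1 is the methyl carbon: it bears H1 and two further hydrogens, and its one bond to a non-hydrogen atom is the single bond to N7. N7 carries no hydrogen and stands between the two carbons, singly bound to C1 and doubly bound to C2. C2 bears no hydrogen either: beyond its double bond to N7 it has a double bond to the oxygen. The C1-H1 bond breaks and the C2-H1 bond forms, between two carbons that both stand on N7. C1-N7 rises to a double bond, and N7-C2 drops to a single bond. The product `[CH2:1]=[N:7][CH:2]=O` is an imine carrying a formyl group on nitrogen, with a methylene end at C1 and a new hydrogen on C2 beside the oxygen. In this class one molecule passes through the saddle point; its barriers here are measured from the minimum at the reactant end of the path, at B3LYP-D3(BJ)/def2-SVP, on that level's own geometries and harmonic frequencies, the gas ideal at 1 atm, 298.15 K. A free energy of activation holds more than the electronic barrier: the changes in zero-point energy and thermal enthalpy, and the entropy change times minus the temperature. In electronic energy the barrier is 90.8 kcal/mol, in free energy 88.3 kcal/mol: this step's correction comes to -2.5 kcal/mol. 46 steps of the class are counted: their median correction is -3.7 kcal/mol, and four of five run from -4.7 kcal/mol to -2.5 kcal/mol; this step's correction lies at the upper end of that range. With only the electronic barrier of a further step in hand: take off 3.7 kcal/mol, keep 1.2 kcal/mol as margin; at least four of five counted steps lay inside. On this step the rule predicts 87.1 kcal/mol, the calculation finds 88.3 kcal/mol, 1.2 kcal/mol away, inside the margin.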